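`C[Si](C)(C)[C:2]([CH:1]=[CH2:4])=[CH2:6].C[C:7]#[C:9]C#N`

The ring to keep in view is the one the six reacting atoms form at the saddle point, C4, C1, C2, C6, C7 and C9, in this step: `C[Si](C)(C)[C:2]([CH:1]=[CH2:4])=[CH2:6].C[C:7]#[C:9]C#N>>C[Si](C)(C)[C:2]1=[CH:1][CH2:4][C:9](C#N)=[C:7](C)[CH2:6]1`. Reading the left side: C1 and C4 are joined by a double bond, C2 and C6 by another, and the single bond C1-C2 links the two pairs. C2 also carries the trimethylsilyl group. The second molecule has the triple bond C9-C7, with a methyl group on C7 and a cyano group on C9. Two bonds form, C4-C9 and C6-C7. C1-C2 rises to a double bond. C4-C1 and C2-C6 each drop to a single bond. C9-C7 is drawn triple on the left and double on the right. On the right, six carbons make a closed ring, and the cyano group is still on C9, the methyl group on C7.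

The step drawn here, read from left to right, is a Diels-Alder reaction with an alkyne as the dienophile.

Note for later: the saddle point and the minima on both sides were optimised at B3LYP-D3(BJ)/def2-SVP in the gas phase. Every other level below is a single point on those geometries. So there are two things to pin down. How high is the barrier at the geometry's own level, and how large is the reaction energy there? Then, what does each of the other levels give for this saddle point, and by how much does its number differ?

Unless the sentence names something else, read every energy as electronic energy at B3LYP-D3(BJ)/def2-SVP in the gas phase and every barrier as measured from the separated molecules.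

For the climb to the saddle point, the calculation gives a barrier of 15.4 kcal/mol at B3LYP-D3(BJ)/def2-SVP in the gas phase, in electronic energy, above the separated molecules. The step as a whole comes with a -65.1 kcal/mol reaction energy at B3LYP-D3(BJ)/def2-SVP in the gas phase, in electronic energy, between the separate, relaxed molecules of the two sides.

Next, another functional on the same basis set: here the saddle point lies at a barrier of 13.8 kcal/mol at PBE0-D3(BJ)/def2-SVP//B3LYP-D3(BJ)/def2-SVP in the gas phase, in electronic energy, above the separated molecules. The two sides are separated by a -75.7 kcal/mol reaction energy at PBE0-D3(BJ)/def2-SVP//B3LYP-D3(BJ)/def2-SVP in the gas phase, in electronic energy, between the separate, relaxed molecules of the two sides. With B3LYP-D3(BJ)/def2-SVP as the reference, PBE0-D3(BJ)/def2-SVP//B3LYP-D3(BJ)/def2-SVP gives a barrier, counted from the separated molecules, that is 1.6 kcal/mol lower, in electronic energy in the gas phase.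

Now one functional with two basis sets, one after the other: the first single point yields a barrier of 18.5 kcal/mol at M06-2X/6-31G(d)//B3LYP-D3(BJ)/def2-SVP in the gas phase, in electronic energy, above the separated molecules. For the whole step I note a -68.6 kcal/mol reaction energy at M06-2X/6-31G(d)//B3LYP-D3(BJ)/def2-SVP in the gas phase, in electronic energy, between the separate, relaxed molecules of the two sides. With B3LYP-D3(BJ)/def2-SVP as the reference, M06-2X/6-31G(d)//B3LYP-D3(BJ)/def2-SVP gives a barrier, counted from the separated molecules, that is 3.1 kcal/mol higher, in electronic energy in the gas phase.

Second basis set: the saddle point now stands at a barrier of 21.2 kcal/mol at M06-2X/def2-TZVP//B3LYP-D3(BJ)/def2-SVP in the gas phase, in electronic energy, above the separated molecules. The step carries a -62.6 kcal/mol reaction energy at M06-2X/def2-TZVP//B3LYP-D3(BJ)/def2-SVP in the gas phase, in electronic energy, between the separate, relaxed molecules of the two sides. With B3LYP-D3(BJ)/def2-SVP as the reference, M06-2X/def2-TZVP//B3LYP-D3(BJ)/def2-SVP gives a barrier, counted from the separated molecules, that is 5.8 kcal/mol higher, in electronic energy in the gas phase.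

The last single point on my list comes to a barrier of 20.8 kcal/mol at ωB97X-D/6-311+G(d,p)//B3LYP-D3(BJ)/def2-SVP in the gas phase, in electronic energy, above the separated molecules. For the two sides I write down a -67.1 kcal/mol reaction energy at ωB97X-D/6-311+G(d,p)//B3LYP-D3(BJ)/def2-SVP in the gas phase, in electronic energy, between the separate, relaxed molecules of the two sides. With B3LYP-D3(BJ)/def2-SVP as the reference, ωB97X-D/6-311+G(d,p)//B3LYP-D3(BJ)/def2-SVP gives a barrier, counted from the separated molecules, that is 5.4 kcal/mol higher, in electronic energy in the gas phase.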